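`C[CH:8]=[N+:4]=[N-:5].C[C:9](C)=[CH2:7]`

Five atoms make up the ring in which the bonds change: C8, N4 and N5 of a diazo compound, then C9 and C7 of the alkene `C=C(C)C`. Written out with its labels, the methyl member runs `C[CH:8]=[N+:4]=[N-:5].C[C:9](C)=[CH2:7]>>C[C@H:8]1[N:4]=[N:5][C:9](C)(C)[CH2:7]1`. Two bonds form: C8-C7 and N5-C9. C8-N4 drops to a single bond, and C7-C9 drops to a single bond as well. The formal positive charge on N4 and the formal negative charge on N5 of the starting material are gone in the product. In the alkene, C7 is the methylene end and C9 is the carbon that carries two methyl groups. So C8 ends up bonded to the methylene end, and N5 ends up bonded to the carbon with the two methyl groups. Each product is a ring of five atoms, with C8 standing between N4 and C7 and holding one hydrogen and its group.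

Across the series the alkene stays the same, and one place varies: the group on C8. The diazo compound `C[CH:8]=[N+:4]=[N-:5]` carries a methyl group, `CC(=O)[CH:8]=[N+:4]=[N-:5]` an acetyl group, `CC[CH:8]=[N+:4]=[N-:5]` an ethyl group and `COC(=O)[CH:8]=[N+:4]=[N-:5]` a methoxycarbonyl group. That group sits directly on a reacting atom, yet it stays outside the ring, and no bond inside it forms or breaks. The acetyl member, for one, ends as `CC(=O)[C@H:8]1[CH2:7][C:9](C)(C)[N:5]=[N:4]1`. Sorted by what is drawn, the four fall into two pairs. In the methyl and ethyl members, the atom bonded to C8 is a carbon with single bonds alone. In the acetyl and methoxycarbonyl members, the atom bonded to C8 is a carbonyl carbon, double-bonded to oxygen; the acetyl group has a methyl on that carbon, and the methoxycarbonyl group has an oxygen there that carries a methyl. The acetyl and methoxycarbonyl members pass through an s-trans transition state in the calculation.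

A drawing takes a chemist that far and no further. How high is the barrier for each member? Do the two pairs as drawn stay pairs in the energies? And which other quantity changes from member to member along with the barrier: the energy of the whole step, how far the new bonds have come, how evenly they form, or the distances at the top of the climb?

Before any energy, the ground rules: energies are given in electronic energy at ωB97M-V/def2-TZVP//B3LYP-D3(BJ)/def2-SVP in the gas phase, unless something else is named, and a barrier is counted from the separated molecules. For the four diazo compounds with the one alkene, in rising order of the barrier in electronic energy above the separated molecules at ωB97M-V/def2-TZVP//B3LYP-D3(BJ)/def2-SVP in the gas phase: the ethyl member, 15.6 kcal/mol, and the methyl member, 15.8 kcal/mol, about the same; the acetyl member, 20.2 kcal/mol, and the methoxycarbonyl member, 20.5 kcal/mol, about the same. The four values cover a range of 4.9 kcal/mol between the lowest and the highest value of the barrier in electronic energy above the separated molecules at ωB97M-V/def2-TZVP//B3LYP-D3(BJ)/def2-SVP in the gas phase in the series.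

One word on measure for what comes next: by bond order is meant the Wiberg bond order in the IAO basis, at B3LYP-D3(BJ)/def2-SVP. How far have the new bonds come at the top of the climb? The transition state is early in all four members. For the methyl and ethyl pair, on average the two forming bonds stand at 31% of their change in bond order at the transition state of the methyl member, and on average the two forming bonds stand at 31% of their change in bond order at the transition state of the ethyl member. For the acetyl and methoxycarbonyl pair, on average the two forming bonds stand at 35% of their change in bond order at the transition state of the acetyl member, and on average the two forming bonds stand at 34% of their change in bond order at the transition state of the methoxycarbonyl member.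

How evenly do the two new bonds form? In rising order of the synchronicity at the transition state: the ethyl member, 0.89, and the methyl member, 0.89, about the same; the acetyl member, 0.95, and the methoxycarbonyl member, 0.96, about the same. Within the acetyl and methoxycarbonyl pair, C8-C7 and N5-C9 are about equally far along at the transition state of the acetyl member, and C8-C7 and N5-C9 are about equally far along at the transition state of the methoxycarbonyl member.

Now the energy of the whole step, from the two separate molecules to the finished ring. In rising order of the reaction energy in electronic energy between the separate, relaxed molecules of the two sides at ωB97M-V/def2-TZVP//B3LYP-D3(BJ)/def2-SVP in the gas phase: the ethyl member, -42.6 kcal/mol, and the methyl member, -42.5 kcal/mol, about the same; the methoxycarbonyl member, -34.3 kcal/mol, and the acetyl member, -34.2 kcal/mol, about the same. Does the reaction energy go along with the barrier here? Among the four members, in every pair that differs in both, the lower barrier in electronic energy above the separated molecules at ωB97M-V/def2-TZVP//B3LYP-D3(BJ)/def2-SVP in the gas phase goes with the lower reaction energy between the separate, relaxed molecules of the two sides.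

Next come the distances between the atoms that are joining at the transition state. Each is easy to keep straight: C8-C7 is the contact between the two carbons, and N5-C9 is the contact between nitrogen and carbon. For the carbon contact, the optimised structures have C8-C7 measuring 2.25 Å at the transition state of the methyl member and C8-C7 measuring 2.25 Å at the transition state of the ethyl member. The carbonyl pair comes out with C8-C7 measuring 2.23 Å at the transition state of the acetyl member and C8-C7 measuring 2.23 Å at the transition state of the methoxycarbonyl member. For the nitrogen contact, all four members can stand in one line: in rising order of the length of N5-C9 at the transition state: the acetyl member, 2.21 Å, and the methoxycarbonyl member, 2.21 Å, about the same; the ethyl member, 2.32 Å, and the methyl member, 2.32 Å, about the same. Does the N5-C9 distance at the transition state go along with the barrier? Among the four members, in every pair that differs in both, the lower barrier in electronic energy above the separated molecules at ωB97M-V/def2-TZVP//B3LYP-D3(BJ)/def2-SVP in the gas phase goes with the longer N5-C9 distance at the transition state.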